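Let us put on the board what the forecaster could see: the reactant `C[CH:5]([CH:9]=O)[C:3](O)=[C:1]=N`, the product `[H]/N=[C:1]([CH:9]=O)/[C:3](O)=[CH:5]/C`, the list of bonds that change, and the method that was to be applied. What it could not see is any number, any optimised geometry, any energy.

We read the drawing ourselves. C5 is a saturated carbon that carries a methyl group, a hydrogen and the formyl carbon C9. Next to it stands C3, which bears the hydroxy group, and C3 is drawn with a double bond to C1, which in turn is doubly bonded to nitrogen. In the step, C9-C5 breaks and C1-C9 forms, so the formyl group moves from one end of the three-carbon unit to the other. In the drawn product C3-C5 rises to a double bond, and C3-C1 drops to a single bond. The reacting atoms C1, C3, C5 and C9 close a ring of four atoms at the transition state.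

Now the forecast. The forecaster reasoned that an acyl carbon should migrate more readily than an alkyl group, because its carbonyl pi system could interact with the three-carbon framework. It pictured a bridged arrangement in which C9 would be partly bonded to both C5 and C1. The forecaster thought that the hydroxy group would push electron density into the framework and that the nitrogen end would take it up. The forecaster judged that such a shift of a carbon group in a neutral molecule should remain demanding, and it reasoned that the acyl character and the enol oxygen would bring the barrier down from that of a plain alkyl shift. Both partial bonds to C9 were expected to be long, with the breaking bond the shorter of the pair. The transition state was expected to be central.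

We turn to the calculation and begin with geometry. On the reactant side we have C9-C5 at 1.53 Å at the reactant end of the path. At the saddle point the optimised structure shows C9-C5 at 1.78 Å at the transition state. For this breaking bond, the forecast of 2.05 Å for C9-C5 was 0.27 Å too long. The new bond comes next: the same structure has C1-C9 at 1.74 Å, on its way to C1-C9 at 1.52 Å at the product end of the path. The blind forecast of 2.15 Å for C1-C9 at the transition state was 0.41 Å too long.

How far have the two bonds come? A word on terms: by bond order is meant the Wiberg bond order in the IAO basis, by charge the IAO charge, at B3LYP-D3(BJ)/def2-SVP. We find a bond order of 0.63 for C1-C9 at the transition state and a bond order of 0.64 for C9-C5. In terms of progress, C1-C9 stands at 64% of its change in bond order, while C9-C5 stands at 33% of its change in bond order. We also note that on average the two forming and breaking bonds stand at 49% of their change in bond order. As to where the saddle point lies along the path, the blind forecast that the transition state would be central holds: this is a central transition state.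

That leaves the height of the climb. The convention for the energies: what follows is electronic energy at ωB97M-V/def2-TZVP on geometries from B3LYP-D3(BJ)/def2-SVP in the gas phase wherever nothing else is named, with each barrier counted from the minimum at the reactant end of the path. Between the two minima the computation yields a reaction energy in electronic energy between the minima at the two ends of the path at ωB97M-V/def2-TZVP//B3LYP-D3(BJ)/def2-SVP in the gas phase that comes to -13.7 kcal/mol. On the geometry method itself we get a 47.0 kcal/mol barrier in electronic energy above the minimum at the reactant end of the path at B3LYP-D3(BJ)/def2-SVP in the gas phase. A second functional returns a 51.0 kcal/mol barrier in electronic energy above the minimum at the reactant end of the path at M06-2X/def2-TZVP//B3LYP-D3(BJ)/def2-SVP in the gas phase. Our reference method gives a 50.2 kcal/mol barrier in electronic energy above the minimum at the reactant end of the path at ωB97M-V/def2-TZVP//B3LYP-D3(BJ)/def2-SVP in the gas phase. On that quantity, the blind forecast of 33.0 kcal/mol for the barrier in electronic energy above the minimum at the reactant end of the path at ωB97M-V/def2-TZVP//B3LYP-D3(BJ)/def2-SVP in the gas phase was 17.2 kcal/mol too low.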